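The forecaster could see the structures, the bonds that change, the level and the medium; it could see no number of the calculation. Its drawing was the reaction `COc1ccc([C:1]2=[CH:3][C@@H:9](C)[C:5](=[O:4])[CH2:8]2)cc1>>COc1ccc([C:1](/[CH:3]=[CH:9]\C)=[CH2:8])cc1.[C-:5]#[O+:4]`. The step drawn here, read from left to right, is a cheletropic loss of carbon monoxide from a cyclic ketone to a diene.

Start with what the drawing settles. The reactant holds a five-membered ring. Its atoms run C1, C3, C9, C5, C8 and back to C1. C1 carries a methoxyphenyl ring and a double bond to C3. C9 bears a methyl group, C8 is a methylene, and C5 is the carbonyl carbon with O4 on it. C9-C5 and C8-C5 break, and C5 leaves with O4 as carbon monoxide. C9-C3 rises to a double bond, C1-C8 rises to a double bond, and C3-C1 drops to a single bond. None of this says what the change costs or how the bonds stand at the top of the climb.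

What could be reasoned from the drawing alone? The forecaster reasoned that two sigma bonds would have to stretch before the new pi bonds and the carbon-oxygen triple bond could form. It concluded that this stretching would set the height of the barrier. Would the two bonds stretch evenly? The forecaster thought that C9 would accommodate developing radical or allylic character better because the methyl group stands directly on it. It reasoned that the aryl conjugation next to C8 would also help but would count for less, though it was probably mistaken to expect that help at C8, since the aryl ring stands on the middle carbon of the allyl unit developing there and is only cross-conjugated. The forecaster expected C9-C5 to be the more stretched bond and C8-C5 to lag slightly. It expected the carbon-oxygen bond to stand only partway to a triple bond. The forecaster concluded that the transition state would sit centrally along the path.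

How high, then, is the climb? Unless something else is named, an energy here is a free energy (low modes after Grimme, 1 atm) at ωB97M-V/def2-TZVP on geometries from B3LYP-D3(BJ)/def2-SVP in the gas phase, and a barrier is counted from the minimum at the reactant end of the path. For this step the calculation arrives at a barrier in free energy (low modes after Grimme, 1 atm) above the minimum at the reactant end of the path at ωB97M-V/def2-TZVP//B3LYP-D3(BJ)/def2-SVP in the gas phase that comes to 57.6 kcal/mol. The blind forecast of 44.0 kcal/mol for the barrier in free energy (low modes after Grimme, 1 atm) above the minimum at the reactant end of the path at ωB97M-V/def2-TZVP//B3LYP-D3(BJ)/def2-SVP in the gas phase was 13.6 kcal/mol too low. And how does the whole step balance? The computed path carries a 21.2 kcal/mol reaction energy in free energy (low modes after Grimme, 1 atm) between the minima at the two ends of the path at ωB97M-V/def2-TZVP//B3LYP-D3(BJ)/def2-SVP in the gas phase.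

Next to be known is the stretch of the two bonds. They begin as a C9-C5 distance of 1.54 Å at the reactant end of the path and a C8-C5 distance of 1.53 Å. The bond to the methyl-bearing carbon then reaches a C9-C5 distance of 2.14 Å at the transition state. The forecast of 2.28 Å for C9-C5 was 0.14 Å too long, which counts as a hit. At the methylene end the optimised structure has a C8-C5 distance of 2.16 Å. The forecast of 2.10 Å for C8-C5 was 0.06 Å too short, which counts as a hit. Set side by side, C9-C5 at the transition state, 2.14 Å, and C8-C5, 2.16 Å, are about the same.

A distance leaves open how much bond remains, so a second measure is needed. By bond order is meant the Wiberg bond order in the IAO basis, by charge the IAO charge, at B3LYP-D3(BJ)/def2-SVP. On that measure the two breaking bonds carry a C9-C5 bond order of 0.37 at the transition state and a C8-C5 bond order of 0.39. What of the remaining ring bonds? The computed structure shows a C9-C3 bond order of 1.41, a C1-C8 bond order of 1.38 and a C3-C1 bond order of 1.37. The departing carbonyl unit has a C5-O4 bond order of 2.25. And the charge on the leaving carbon? Along the path one finds C5 with a charge of 0.39 e at the reactant end of the path, then C5 with a charge of 0.19 e at the transition state.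

How far have the two breaking bonds come? C9-C5 has covered 61% of the way to its product bond order, and C8-C5 has covered 60% of the way to its product bond order. At the transition state, C9-C5 and C8-C5 are about equally far along. Along the path C8-C5 and C9-C5 change together, and along the path the bonds change in one stage. On average the two breaking bonds stand at 61% of their change in bond order at the transition state. Where on the path does that place the structure? The blind forecast that the transition state would be central does not hold: this is a late transition state.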